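Start with the groups on the reacting carbons. The diene `Cl/[CH:9]=[CH:5]/[CH:4]=[CH2:7]` carries a chlorine on C9, at one end of its four-carbon chain, while the other end, C7, is a plain methylene. The inner carbons C5 and C4 bear only hydrogen. The alkene partner `N#CCOC(=O)[CH:2]=[CH2:1]` has the ester carbonyl on C2, with a cyanomethyl group on the ester oxygen, and C1 is an unsubstituted methylene end.

The product `N#CCOC(=O)[C@@H:2]1[CH2:7][CH:4]=[CH:5][C@H:9](Cl)[CH2:1]1` tells which ends meet. C7-C2 forms, joining the free end of the diene to the carbon that holds the ester. C9-C1 forms as well, joining the chlorine-bearing carbon to the methylene end of the acrylate. C4-C5 rises to a double bond. C7-C4 drops to a single bond, C5-C9 drops to a single bond, and C2-C1 drops to a single bond. The outcome as drawn is a cyclohexene with the chlorine and the ester on ring carbons that have C1 between them.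

In the calculation the diene is s-cis at the saddle point, the approach is endo, and the reacting atoms form a ring of six atoms there. That saddle point and the minima on either side of it were optimised at B3LYP-D3(BJ)/def2-SVP; each further level is a single-point energy on those structures.

For somebody planning to quote a barrier, the open questions are practical ones. How much does the number depend on the level that is named next to it? Which way does each change of level move it?

A word on conventions comes before any energy: unless something else is named, an energy here is an electronic energy at B3LYP-D3(BJ)/def2-SVP in the gas phase, and a barrier is counted from the separated molecules.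

Take the other basis set with the same functional to begin with: going from B3LYP-D3(BJ)/def2-SVP to B3LYP-D3(BJ)/6-31G(d)//B3LYP-D3(BJ)/def2-SVP, in electronic energy in the gas phase, moves the barrier, counted from the separated molecules, by 0.3 kcal/mol, which counts as about the same. Then comes the second functional, where going from B3LYP-D3(BJ)/def2-SVP to M06-2X/def2-TZVP//B3LYP-D3(BJ)/def2-SVP, in electronic energy in the gas phase, raises the barrier, counted from the separated molecules, by 6.0 kcal/mol. For the third functional, going from B3LYP-D3(BJ)/def2-SVP to ωB97X-D/6-311+G(d,p)//B3LYP-D3(BJ)/def2-SVP, in electronic energy in the gas phase, raises the barrier, counted from the separated molecules, by 6.7 kcal/mol.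

Now the barriers themselves, in that order of levels: with the saddle point and the minima on both sides kept as optimised at B3LYP-D3(BJ)/def2-SVP, the barrier in electronic energy above the separated molecules in the gas phase comes to 8.0 kcal/mol at B3LYP-D3(BJ)/def2-SVP, 7.7 kcal/mol at B3LYP-D3(BJ)/6-31G(d), 14.0 kcal/mol at M06-2X/def2-TZVP and 14.7 kcal/mol at ωB97X-D/6-311+G(d,p).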